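`C[S:7]c1ccc(Cl)cc1.C1CC1[C:2](=[O:4])[O:3][OH:1]`

S7 carries a methyl group and a para-chlorophenyl ring. O1 is the end of the peroxy chain: it holds H1 and is bonded to O3. O3 sits on C2, which also bears the carbonyl oxygen O4 and a cyclopropyl ring. The reaction as drawn: `C[S:7]c1ccc(Cl)cc1.C1CC1[C:2](=[O:4])[O:3][OH:1]>>C[S@@:7](c1ccc(Cl)cc1)=[O:1].C1CC1[C:2]([OH:4])=[O:3]`. The step drawn here, read from left to right, is an oxidation of a sulfide or thiophene at sulfur by a peracid. Reading the two sides, S7-O1 forms and H1-O4 forms, while O1-H1 breaks and O1-O3 breaks. O3-C2 gains double-bond character and C2-O4 drops to a single bond.

A soft, readily oxidized sulfur should find a good partner in the electrophilic peracid oxygen. The forecaster expected the para-chloro group to raise the barrier slightly. In the gas phase a polar transition state would lack solvent stabilization, and the barrier should sit somewhat above its value in a polar medium. The forecaster reasoned that a weak oxygen-oxygen single bond would be traded for a strong sulfur-oxygen bond, so the reaction should be strongly exothermic.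

Energies are given in electronic energy at ωB97M-V/def2-TZVP//B3LYP-D3(BJ)/def2-SVP in the gas phase, unless something else is named, and a barrier is counted from the separated molecules. The calculation gives a 16.7 kcal/mol barrier in electronic energy above the separated molecules at ωB97M-V/def2-TZVP//B3LYP-D3(BJ)/def2-SVP in the gas phase. The blind forecast of 15.0 kcal/mol for the barrier in electronic energy above the separated molecules at ωB97M-V/def2-TZVP//B3LYP-D3(BJ)/def2-SVP in the gas phase lies 1.7 kcal/mol under the calculated value and counts as a hit.

Same saddle point, other kinds of energy. One step on from the bare number comes a 16.2 kcal/mol barrier in electronic energy with zero-point energy above the separated molecules at ωB97M-V/def2-TZVP//B3LYP-D3(BJ)/def2-SVP in the gas phase. The enthalpy of activation is the enthalpy of the saddle point minus that of the separated reactants: the electronic difference plus the zero-point and thermal corrections, with no entropy term. The next entry is a 16.4 kcal/mol barrier in enthalpy above the separated molecules at ωB97M-V/def2-TZVP//B3LYP-D3(BJ)/def2-SVP in the gas phase. Free energy then brings a 27.3 kcal/mol barrier in free energy (harmonic, 1 atm) above the separated molecules at ωB97M-V/def2-TZVP//B3LYP-D3(BJ)/def2-SVP in the gas phase. The treatment of the low modes gives a 29.1 kcal/mol barrier in free energy (low modes after Grimme, 1 atm) above the separated molecules at ωB97M-V/def2-TZVP//B3LYP-D3(BJ)/def2-SVP in the gas phase. A change of standard state leads to a 25.4 kcal/mol barrier in free energy (harmonic, 1 M) above the separated molecules at ωB97M-V/def2-TZVP//B3LYP-D3(BJ)/def2-SVP in the gas phase. Its low-mode counterpart is a 27.2 kcal/mol barrier in free energy (low modes after Grimme, 1 M) above the separated molecules at ωB97M-V/def2-TZVP//B3LYP-D3(BJ)/def2-SVP in the gas phase.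

Now the level of theory. On the geometries optimised at B3LYP-D3(BJ)/def2-SVP, the saddle point's and those of the minima on both sides, the barrier in electronic energy above the separated molecules in the gas phase comes to 5.6 kcal/mol at B3LYP-D3(BJ)/def2-SVP, 9.4 kcal/mol at B3LYP/6-31G(d), 5.3 kcal/mol at B3LYP-D3(BJ)/6-31G(d), 16.3 kcal/mol at ωB97X-D/def2-SVP and 16.7 kcal/mol at ωB97M-V/def2-TZVP. Against the level of the geometries, the shifts read like this in my notes. In electronic energy in the gas phase, the change from B3LYP-D3(BJ)/def2-SVP to B3LYP/6-31G(d)//B3LYP-D3(BJ)/def2-SVP raises the barrier, counted from the separated molecules, by 3.8 kcal/mol. In electronic energy in the gas phase, the change from B3LYP-D3(BJ)/def2-SVP to B3LYP-D3(BJ)/6-31G(d)//B3LYP-D3(BJ)/def2-SVP moves the barrier, counted from the separated molecules, by 0.3 kcal/mol, which counts as about the same. In electronic energy in the gas phase, the change from B3LYP-D3(BJ)/def2-SVP to ωB97X-D/def2-SVP//B3LYP-D3(BJ)/def2-SVP raises the barrier, counted from the separated molecules, by 10.7 kcal/mol.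

Solvent comes last. Going from the gas phase to a conductor-like polarizable continuum model of acetonitrile at B3LYP-D3(BJ)/def2-SVP, in electronic energy, lowers the barrier, counted from the separated molecules, by 1.2 kcal/mol. With the second model of that solvent, going from the gas phase to the SMD (solvation model based on density) continuum model of acetonitrile at B3LYP-D3(BJ)/def2-SVP, in electronic energy, moves the barrier, counted from the separated molecules, by 0.8 kcal/mol, which counts as about the same. Turning to the other solvent, going from the gas phase to a conductor-like polarizable continuum model of toluene at B3LYP-D3(BJ)/def2-SVP, in electronic energy, moves the barrier, counted from the separated molecules, by 0.5 kcal/mol, which counts as about the same. Its second model completes the set: going from the gas phase to the SMD (solvation model based on density) continuum model of toluene at B3LYP-D3(BJ)/def2-SVP, in electronic energy, moves the barrier, counted from the separated molecules, by 0.9 kcal/mol, which counts as about the same.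

Where does the step lead? The path ends on a reaction energy of -47.7 kcal/mol in electronic energy between the minima at the two ends of the path at ωB97M-V/def2-TZVP//B3LYP-D3(BJ)/def2-SVP in the gas phase. The geometry optimisation itself has a reaction energy of -36.9 kcal/mol in electronic energy between the minima at the two ends of the path at B3LYP-D3(BJ)/def2-SVP in the gas phase. The calculation also has a reaction energy of -42.8 kcal/mol in electronic energy between the separate, relaxed molecules of the two sides at ωB97M-V/def2-TZVP//B3LYP-D3(BJ)/def2-SVP in the gas phase. The blind forecast of -58.0 kcal/mol for the reaction energy in electronic energy between the separate, relaxed molecules of the two sides at ωB97M-V/def2-TZVP//B3LYP-D3(BJ)/def2-SVP in the gas phase lies 15.2 kcal/mol under the calculated value.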